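`Fc1cc(F)cc([C:4](=[O:2])[SiH3:3])c1>>Fc1cc(F)cc([C:4][O:2][SiH3:3])c1`

`c1coc([C:4](=[O:2])[SiH3:3])n1>>c1coc([C:4][O:2][SiH3:3])n1`

The two reactions shown share their class: either one, taken from left to right as drawn, is a 1,2-shift of silicon from carbon to oxygen in an acylsilane.

The single change between the two reactions is the group on C4: a 3,5-difluorophenyl group in the 3,5-difluorophenyl member, an oxazol-2-yl group in the oxazol-2-yl member. On the left-hand side of each reaction stands an acylsilane, in which C4 carries O2 through a double bond, Si3 through a single bond, and the ring. On the right-hand side, Si3 is bonded to O2, and C4 has two neighbours: O2 and the ring carbon. In both members the Si3-O2 bond is new, the Si3-C4 bond is lost, and C4-O2 drops to a single bond. On each side of either reaction the varied group sits directly on C4, an atom whose bonds change. The 3,5-difluorophenyl group is a six-membered carbon ring with a fluorine atom on each of two ring carbons, both of them two ring bonds from the point of attachment. The oxazol-2-yl group is a five-membered ring of three carbons, one nitrogen and one oxygen, attached through the carbon that lies between the nitrogen and the oxygen.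

Only the kind of energy changes; level and medium stay B3LYP-D3(BJ)/def2-SVP and the gas phase; neither kind of energy has structures of its own: structures and harmonic frequencies are those of B3LYP-D3(BJ)/def2-SVP; two reaction energies within 1.0 kcal/mol of each other are too close to call; otherwise the more negative one is named as the lower; either member's reaction energy is a difference between the reactant and the product, each at its lowest located minimum: right-hand side less left-hand side; each free energy is that of ideal gases at 1 atm and 298.15 K. In electronic energy, 32.9 kcal/mol is computed as the reaction energy of the 3,5-difluorophenyl member, 34.6 kcal/mol as that of the oxazol-2-yl member, so that the 3,5-difluorophenyl member lies 1.7 kcal/mol lower. Taken in free energy, the reaction energy is 32.5 kcal/mol in the 3,5-difluorophenyl member's case and 34.0 kcal/mol in the oxazol-2-yl member's; the two differ by 1.5 kcal/mol, with the 3,5-difluorophenyl member the lower. Run the oxazol-2-yl member's reaction forwards and the 3,5-difluorophenyl member's backwards, on paper: the energy of that exchange is the oxazol-2-yl member's reaction energy less the 3,5-difluorophenyl member's. The step from electronic energy to free energy changes the reaction energy of the 3,5-difluorophenyl member by -0.4 kcal/mol and that of the oxazol-2-yl member by -0.6 kcal/mol; the difference was +1.7 kcal/mol and becomes +1.5 kcal/mol: a change of 0.2 kcal/mol. For 98 pairs from 80 reactions of the class, signs aside, the median is 0.8 kcal/mol for a reaction energy's shift and 0.4 kcal/mol for a difference's change, and 0.6 kcal/mol bounds the change in eight pairs out of ten; a lower member is named in electronic energy in 47 pairs; in free energy that member stays lower in 41, gives way in none, and the call is too close in 6; this pair is part of that count. Given a further pair from this class, the difference in electronic energy serves as the estimate in free energy, to within 0.6 kcal/mol eight times out of ten; in 41 of the 47 ranked pairs the lower member stays the same; the 0.4 kcal/mol of a difference compares with 0.8 kcal/mol for a reaction energy on its own: at least double; what is measured is the change of the kind of energy, not the error of the harmonic treatment. For this pair the rule is off by 0.2 kcal/mol, a miss within the 0.6 kcal/mol that covers eight pairs in ten; in electronic energy as in free energy, the lower reaction energy belongs to the 3,5-difluorophenyl member.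

How often such an estimate holds was counted on some computed cases of the class; for further cases it may hold less often.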